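`CC(C)(C(=O)C(F)(F)F)[C:4]#[CH:5].C[S:6][OH:3]`

Two things stay the same in both reactions: the partner `CSO`, and a terminal alkyne with the atoms C4 and C5, whose inner carbon C4 is bonded to a carbon carrying two methyl groups. Drawn with labels, the trifluoroacetyl member is `CC(C)(C(=O)C(F)(F)F)[C:4]#[CH:5].C[S:6][OH:3]>>CC(C)(C(=O)C(F)(F)F)[C:4](=[CH2:5])[S@:6](C)=[O:3]`, and the ethyl member is `CCC(C)(C)[C:4]#[CH:5].C[S:6][OH:3]>>CCC(C)(C)[C:4](=[CH2:5])[S@:6](C)=[O:3]`. In each, C5-H3 forms, C4-S6 forms and O3-H3 breaks.

What is changed? Only the third group on the carbon bonded to C4: a trifluoroacetyl group in one member, an ethyl group in the other. C4 gains a bond, and the carbon carrying the group is its neighbour. The group itself stands on no reacting atom.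

Does a group at that position reach the barrier? The level is ωB97M-V/def2-TZVP//B3LYP-D3(BJ)/def2-SVP in the gas phase and the energies are given in electronic energy, unless something else is named; a barrier is counted from the separated molecules. In the calculation, going from the ethyl member to the trifluoroacetyl member lowers the barrier in electronic energy above the separated molecules at ωB97M-V/def2-TZVP//B3LYP-D3(BJ)/def2-SVP in the gas phase by 2.3 kcal/mol, from 13.0 kcal/mol to 10.7 kcal/mol.

What do the two transition states look like? By bond order is meant the Wiberg bond order in the IAO basis, at B3LYP-D3(BJ)/def2-SVP. The group sits beside C4. The bond to ask about is C4-S6, and then the two bonds at H3. How far has each come in the two members? The optimised structures show that the two members are about the same in the mean share of their change in bond order that the three forming and breaking bonds have made, the share of its change in bond order that C5-H3 has made, the share of its change in bond order that C4-S6 has made and the share of its change in bond order that O3-H3 has made, all at the transition state.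

Within each member, how do the two bonds at H3 stand to each other? O3-H3 and C5-H3 are about equally far along at the transition state of the trifluoroacetyl member, and at the transition state of the ethyl member, O3-H3 and C5-H3 are about equally far along.

How evenly do the bonds change overall? The calculation has a synchronicity of 0.91 at the transition state of the trifluoroacetyl member and a synchronicity of 0.96 at the transition state of the ethyl member.

Where does each step end? As computed, the reaction energy in electronic energy between the separate, relaxed molecules of the two sides at ωB97M-V/def2-TZVP//B3LYP-D3(BJ)/def2-SVP in the gas phase for the trifluoroacetyl member, -31.8 kcal/mol, is lower than that for the ethyl member, -28.4 kcal/mol.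

And the two barriers at the level used for the geometries? There, the barrier in electronic energy above the separated molecules at B3LYP-D3(BJ)/def2-SVP in the gas phase for the trifluoroacetyl member, 3.6 kcal/mol, is lower than that for the ethyl member, 6.5 kcal/mol.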